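What does the step between this triazine and this alkyne do to its two molecules, and what number should I keep for it?

Begin with the groups at the reacting atoms of `COC[c:2]1nc[cH:5][n:1][n:6]1.Fc1ccc([C:3]#[CH:9])cc1>>COC[c:2]1nc[cH:5][cH:9][c:3]1-c1ccc(F)cc1.[N:1]#[N:6]`.

As drawn, from left to right, this step is a Diels-Alder reaction of a triazine or pyridazine with an alkyne in which dinitrogen leaves in the same kinetic step.

From the saddle point the path followed at this level leads down to the aromatic ring and dinitrogen and passes the bicyclic adduct's geometry without stopping at a minimum.

The left side holds two molecules. One is a triazine, a six-membered ring with three nitrogens, in which N1 and N6 are neighbours. C2, bonded to N6, carries a methoxymethyl group; C5, bonded to N1, carries a hydrogen. The other molecule is a terminal alkyne: C3 carries a para-fluorophenyl group, C9 carries a hydrogen, and a triple bond joins these two carbons.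

The right side also holds two molecules. One is a pyridine, a six-membered ring with one nitrogen. The other is dinitrogen, made of N1 and N6 with a triple bond between them.

Two new bonds link the triazine's carbons to the alkyne's carbons: C2-C3 forms and C5-C9 forms. Two ring bonds of the triazine are lost: C2-N6 breaks and N1-C5 breaks. C3 and C9 are ring atoms of the pyridine, where the methoxymethyl group on C2 and the para-fluorophenyl group on C3 stand on adjacent ring carbons. The pyridine's ring nitrogen is the one triazine nitrogen that is absent from the dinitrogen.

The level is B3LYP-D3(BJ)/def2-SVP in the gas phase, for geometries and harmonic frequencies too; in this class two molecules become two others; both reaction energies are taken between the separate, relaxed molecules of the two sides, the reactant side's energy being taken off the product side's.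

The electronic reaction energy of this step, -99.0 kcal/mol, becomes -97.6 kcal/mol with zero-point energy: the correction amounts to +1.4 kcal/mol.

Zero-point energy is what vibrations hold even at absolute zero: the correction is the product side's zero-point energy less the reactant side's.

Over all 2,071 computed steps in which two molecules become two others, whatever their class, none larger than 23 non-hydrogen atoms, the median of the corrections is +1.2 kcal/mol and four in five fall between -0.2 kcal/mol and +1.8 kcal/mol; without a class to go by, the estimate is the electronic reaction energy plus 1.2 kcal/mol, give or take 1.4 kcal/mol. A step run backwards has the opposite correction, though, so that estimate holds only for steps like those counted.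

The 156 steps counted for this class have their median correction at +1.0 kcal/mol, and four in five of the corrections lie between +0.6 kcal/mol and +1.4 kcal/mol; this step lies at the upper end of that range.

The class's rule gives a further step's reaction energy with zero-point energy as its electronic reaction energy plus 1.0 kcal/mol, give or take 0.4 kcal/mol, as far as that range reaches from the median; a margin here is on the correction alone, not on the reaction energy's own accuracy.

On this step, by the count of molecules alone, -99.0 kcal/mol plus 1.2 kcal/mol gives -97.8 kcal/mol, 0.2 kcal/mol from the computed -97.6 kcal/mol: inside the count's margin of 1.4 kcal/mol.

The class's rule yields -99.0 kcal/mol plus 1.0 kcal/mol, that is -98.0 kcal/mol, and leaves 0.4 kcal/mol to the computed -97.6 kcal/mol: inside the class's margin of 0.4 kcal/mol; on this step the rule by the count of molecules is the closer of the two.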